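Notes to self, the step as drawn: `FC(F)[C:8]#[N+:9][S-:4].N#CC[N:6]=[CH2:5]>>N#CC[N:6]1[C:8](C(F)F)=[N:9][S:4][CH2:5]1`. Groups at the reacting atoms, left molecule: a difluoromethyl group sits on C8, the carbon end of the C8-N9 triple bond, and S4 is a terminal atom on N9. Right molecule: N6 carries a cyanomethyl group, and C5 is a methylene end with two hydrogens. As drawn, from left to right, this step is a 1,3-dipolar cycloaddition of a nitrile sulfide to an imine. The nitrile sulfide is the left molecule, with the formal plus on N9 and the formal minus on S4. The imine is the right one, with N6 double-bonded to C5. The product side is one neutral molecule built around a five-membered ring of two nitrogens, two carbons and one sulfur. New on the product side are C8-N6 and S4-C5: the imine nitrogen is bonded to the nitrile carbon, and the sulfur to the methylene carbon. Nothing breaks outright as drawn. C8-N9 drops to a double bond. N6-C5 drops to a single bond. N6 is bonded to three carbons on the product side: C8, C5 and the cyanomethyl carbon.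

Reaction energies are differences between the separate, relaxed molecules of the two sides; both levels are run on one set of geometries, from B3LYP-D3(BJ)/def2-SVP; the comparison is of electronic energies in the gas phase. At B3LYP-D3(BJ)/def2-SVP this step's reaction energy is -50.4 kcal/mol; at ωB97M-V/def2-TZVP it is -55.4 kcal/mol, a shift of -5.0 kcal/mol. Over 69 counted steps of this class, the shift has a median of -5.4 kcal/mol, eight of ten from -6.8 kcal/mol to -4.4 kcal/mol; this step is among those counted and lies inside that span. On a further step of the class, the reaction energy at ωB97M-V/def2-TZVP is estimated as the one at B3LYP-D3(BJ)/def2-SVP less 5.4 kcal/mol, give or take 1.4 kcal/mol (how far the span above reaches from its median); the margin tells how well the one level can stand in for the other in this class, not how accurate either is. Worked on this step, -50.4 kcal/mol less 5.4 kcal/mol makes -55.8 kcal/mol, where ωB97M-V/def2-TZVP gives -55.4 kcal/mol; 0.4 kcal/mol apart, inside the margin.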